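Which groups sit on the atoms that change? The drawing carries the answer: `COC[C:6]1=[CH:9][CH2:5][N:1]=[N:7][C@H:2]1c1ccccc1>>COC/[C:6]([CH:9]=[CH2:5])=[CH:2]\c1ccccc1.[N:1]#[N:7]`.

The step drawn here, read from left to right, is a retro-Diels-Alder loss of dinitrogen from a 3,6-dihydropyridazine to a diene.

What does the left side hold? One molecule, `COC[C:6]1=[CH:9][CH2:5][N:1]=[N:7][C@H:2]1c1ccccc1`, a ring of six atoms with two double bonds, one between N1 and N7 and one between C6 and C9. The ring runs from C2 through N7, N1, C5 and C9 to C6, which closes back onto C2.

What stands on each ring carbon? C2 carries one hydrogen and a phenyl group and is a stereocentre. C5 is a methylene carbon bound to N1 and C9. C6 bears a methoxymethyl group and no hydrogen, and C9 bears one hydrogen.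

What does the right side hold? Two separate molecules: the open-chain diene `[CH2:5]=[CH:9]/[C:6](=[CH:2]/c1ccccc1)COC` and dinitrogen `N#N`. The four-carbon chain of the diene runs C5, C9, C6, C2, with a methylene end at C5 and the phenyl group on C2.

Which bonds are gone? Two bonds break: C5-N1 and C2-N7.

Which bonds change their drawn order? C5-C9 rises to a double bond, C6-C2 rises to a double bond, and C9-C6 drops to a single bond. N7-N1, double on the left, is a triple bond in dinitrogen.

How is the double bond at C2 arranged? C2, a stereocentre on the left, is a doubly bonded carbon on the right, still with its one hydrogen. Across C6-C2, the phenyl group lies cis to the methoxymethyl group and trans to C9.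

Each reaction energy is taken between the separate, relaxed molecules of the two sides; both levels are run on one set of geometries, from B3LYP-D3(BJ)/def2-SVP; electronic energies in the gas phase are used throughout.

For this step the calculation gives a reaction energy of -33.5 kcal/mol at B3LYP-D3(BJ)/def2-SVP and of -36.4 kcal/mol at ωB97M-V/def2-TZVP; that is a shift of -2.9 kcal/mol.

Among the 345 steps counted for this class, the shift has its median at -5.0 kcal/mol; -6.5 kcal/mol to -3.4 kcal/mol holds eight of ten; among those counted, this step lies over that span.

With a further step of this class in hand, the class's rule gives that step's reaction energy at ωB97M-V/def2-TZVP as the one at B3LYP-D3(BJ)/def2-SVP less 5.0 kcal/mol, usually to within 1.6 kcal/mol, that span's farthest reach from its median; the margin tells how well the one level can stand in for the other in this class, not how accurate either is.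

This step by the rule: -33.5 kcal/mol less 5.0 kcal/mol comes to -38.5 kcal/mol; at ωB97M-V/def2-TZVP the calculation gives -36.4 kcal/mol, 2.1 kcal/mol away, outside the margin.

How often such an estimate holds was counted on some computed cases of the class; for further cases it may hold less often.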